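What sits at the reacting atoms can be read straight off the drawing: `[H]/[N:7]=[CH:5]/C(N)[C:2](C)([OH:1])[C:9](C)=O>>C[C:9](=O)[CH:5](C(N)[C:2](C)=[O:1])[NH2:7]`. Its class: steps of two public data sets, computed anew, in which bonds between the same elements form, break and change their order in the same pattern. The reactant is a tertiary alcohol that also carries a ketone, an amino group and an imine. Start at C2, which bears no hydrogen: it holds a methyl group, the hydroxyl oxygen O1 with its hydrogen H1, the ketone carbon C9, and a chain carbon that carries no label. C9 has its own methyl group and a carbonyl oxygen, making it part of an acetyl group on C2. The unlabelled carbon bears an amino group and one hydrogen, and none of its bonds changes. Its other neighbour is C5, the imine carbon, with one carbon between C2 and C5. C5 bears one hydrogen and is doubly bonded to N7, and N7 bears one hydrogen of its own.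

In this step the acetyl group shifts from C2 to C5: C2-C9 breaks and C5-C9 forms. H1 passes from oxygen to nitrogen in the same step: O1-H1 breaks and N7-H1 forms. C2-O1 rises to a double bond, and C5-N7 drops to a single bond. At the saddle point the reacting atoms form a ring of six atoms: O1, H1, N7, C5, C9 and C2.

The product is a diketone with two amino groups. New in it: C5 now bears the acetyl group and an amino group built on N7, and C2 is now a ketone carbon with O1 as its carbonyl oxygen.

Both barriers are electronic energies in the gas phase, counted from the minimum at the reactant end of the path, on geometries from B3LYP-D3(BJ)/def2-SVP. This step's barrier is 50.6 kcal/mol at B3LYP/def2-SVP and 49.8 kcal/mol at B3LYP-D3(BJ)/def2-SVP: it moves by -0.8 kcal/mol. Over 31 steps of the class, computed alike, that change has a median of -0.7 kcal/mol; its middle eight tenths run from -1.4 kcal/mol to +0.1 kcal/mol: this step lies inside that span. The barrier at B3LYP/def2-SVP with the class's median added came within 0.8 kcal/mol of the barrier at B3LYP-D3(BJ)/def2-SVP in eight of ten or more of these steps: allow for as much on a next step of the class. For this step too the sum came within the allowance: 49.9 kcal/mol, 0.1 kcal/mol from its barrier at B3LYP-D3(BJ)/def2-SVP; taken as it is, the barrier at B3LYP/def2-SVP misses that at B3LYP-D3(BJ)/def2-SVP by 0.8 kcal/mol; this step is itself among the 31 steps counted.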